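Start with the groups in the drawing, on both sides of the arrow: `O=C(C(F)(F)F)[C:9]#[N+:4][S-:3].CC(C)(C)[C:6]#[CH:8]>>CC(C)(C)[c:6]1[s:3][n:4][c:9](C(=O)C(F)(F)F)[cH:8]1`. As drawn, from left to right, this step is a 1,3-dipolar cycloaddition of a nitrile sulfide to an alkyne. What stands on the nitrile sulfide? C9 carries a trifluoroacetyl group, that is, a carbonyl carbon that also bears a trifluoromethyl group. C9 is triply bonded to N4, which bears the formal positive charge, and N4 is bonded to S3, which bears the formal negative charge. And the other molecule? You have a terminal alkyne: C6 carries a tert-butyl group, three methyl groups on the carbon bonded to C6, and C8 carries one hydrogen. What do you find on the right of the arrow? One molecule, an isothiazole, a five-membered ring in which sulfur and nitrogen are neighbours. The ring atoms, in order, are S3, N4, C9, C8 and C6, with C6 bonded back to S3. Which bonds are new? C9-C8 forms between the nitrile carbon and the alkyne carbon with the hydrogen, and S3-C6 forms between the sulfur and the alkyne carbon with the tert-butyl group. Which are gone? You see two triple bonds on the left; on the right, C9-N4 and C8-C6 are bonds of the ring. What of the formal charges on N4 and S3? The product as drawn carries none. By reaction energy is meant the difference between the separate, relaxed molecules of the two sides; the geometries come from B3LYP-D3(BJ)/def2-SVP and stay the same at both levels; all energies are electronic energies in the gas phase. At M06-2X/def2-TZVP this step's reaction energy is -90.2 kcal/mol; at ωB97M-V/def2-TZVP it is -96.4 kcal/mol, a shift of -6.2 kcal/mol. For this class (396 counted steps), the shift has its median at -6.8 kcal/mol; -7.8 kcal/mol to -5.9 kcal/mol holds eight of ten; among those counted, this step lies inside that span. With a further step of this class in hand, the reaction energy at ωB97M-V/def2-TZVP is estimated as the one at M06-2X/def2-TZVP less 6.8 kcal/mol; 1.0 kcal/mol is the margin, as far as that span reaches from the median; the margin tells how well the one level can stand in for the other in this class, not how accurate either is. On this step: -90.2 kcal/mol less 6.8 kcal/mol gives -97.0 kcal/mol, against -96.4 kcal/mol at ωB97M-V/def2-TZVP; the difference, 0.6 kcal/mol, is inside the margin.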